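A: How high is the barrier of this step?

B: Start with the drawing, and the energies will come at the end. `CC1CCN(C[C@H]2Cc3ccccc3[C:6]2=[O:1])CC1.[RuH2:5]<-1<-2(<-[C-]#[O+])<-[P](C)(CC[NH:4]2CC[P]1(C)C)C>>CC1CCN(C[C@H]2Cc3ccccc3[C@H:6]2[O-:1])CC1.[RuH+:5]<-1<-2(<-[C-]#[O+])<-[NH:4](CC[P]2(C)C)CC[P]1(C)C`

A: One partner is a ketone, with C6 double-bonded to O1 inside a five-membered ring fused to a benzene ring. The ring carbon next to C6 is a stereocentre, and it bears a methylene group that leads to a methylpiperidine through the ring nitrogen. The other partner is a ruthenium complex.

B: Both energies and geometries were computed with OrbMol v2, which is a neural network potential.

A: What sits on Ru5?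

B: The ligands on Ru5 at the start include carbon monoxide and an amine pincer with two dimethylphosphino arms. Ru5 also carries two hydrides, and H5 is one of them, while H4 sits on N4.

A: Which atoms change partners?

B: As drawn, C6-H5 forms, and Ru5-H5 breaks. The step is a hydride transfer from ruthenium to a carbonyl carbon, which gives an ion pair. In the drawn end, C6 is a new stereocentre, O1 carries a negative charge and the ruthenium a positive one.

A: The drawing leaves some matters open. Do the partners begin apart?

B: At the start the two molecules lie together as one complex.

A: Does H4 travel as well?

B: H4 stays on N4, and at the end it holds O1 in an ion pair, and its own move was not followed.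

A: Does H5 part from the metal entirely?

B: At the end H5 still bridges to Ru5, a contact that is not drawn.

A: What can you give me on the shape of the starting form and the final form?

B: No bond lengths are given for the start and the end, as too few were checked.

A: Then take the top of the barrier. Where is H5 there?

B: C6-H5 reads 1.56 Å at the top of the barrier. Ru5-H5 is 1.75 Å at the top of the barrier.

A: What about the carbonyl group and the amine?

B: O1-C6 is 1.25 Å at the top of the barrier. O1···H4 stands at 1.88 Å at the top of the barrier. At the top of the barrier N4-H4 stands at 1.03 Å. Ru5-N4 measures 2.18 Å at the top of the barrier.

A: And the angles at the two hydrogens?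

B: The angle Ru5-H5-C6 is 142° at the top of the barrier. The angle N4-H4-O1 measures 154° at the top of the barrier.

A: Back to my first question, then. What is the answer?

B: OrbMol v2 was fitted to ωB97M-V/def2-TZVPD, and a small network taught at this level on like steps corrected the electronic energies. Electronic energies contain no zero-point energy, and a hydrogen moves in this step. Gas-phase electronic energy is meant, counted from the starting minimum. The path passes over a saddle point 7.7 kcal/mol above the start. Only one starting arrangement and conformer of the partners was followed.

A: Where does the path finish?

B: The end lies 6.3 kcal/mol above the start, and the ion pair has an activation barrier of 1.4 kcal/mol for the way back.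

A: How firmly can we hold these energies?

B: In one direction, forward or back, the barrier is near the method's error.

A: What about the steps around this one?

B: Just this step of the cycle was computed.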